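Which carbon of the alkyne joins which carbon of its partner here, and how high does each barrier come out?

Start with what is drawn. The first molecule is `C=C/[CH:9]=[N+:8](/C)[CH2-:4]`. Its nitrogen N8 carries a methyl group and a formal positive charge, and it stands between two carbons. C9 is double-bonded to N8 and bears a vinyl group. C4 is a bare methylene end with a formal negative charge. The second molecule is `CCOC[C:2]#[CH:6]`, a terminal alkyne. Its inner carbon C2 bears the ethoxymethyl group, while C6 at the tip bears only a hydrogen. So each partner offers one carbon with a substituent, C9 and C2, and one without, C4 and C6.

Both ends of the first molecule must bond to the alkyne, and that can happen in two ways. One way is `C=C/[CH:9]=[N+:8](/C)[CH2-:4].CCOC[C:2]#[CH:6]>>C=C[C@H:9]1[N:8](C)[CH2:4][CH:6]=[C:2]1COCC`, where C9-C2 and C4-C6 form; this is the path called substituted carbon at substituted carbon. The other way is `C=C/[CH:9]=[N+:8](/C)[CH2-:4].CCOC[C:2]#[CH:6]>>C=C[C@@H:9]1[N:8](C)[CH2:4][C:2](COCC)=[CH:6]1`, where C9-C6 and C4-C2 form; this is the path called substituted carbon at unsubstituted carbon. Each way closes a ring of five atoms: C9, N8, C4 and the two alkyne carbons. In each, C9-N8 drops to a single bond and C2-C6 drops from a triple to a double bond.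

The forecaster reasoned that the occupied orbital of the vinyl-bearing molecule would carry the interaction. It expected that the vinyl group would enlarge the lobe on C9. The forecaster argued that the empty orbital of the alkyne would keep its larger lobe on C6. That pairing would join C9 to C6 and C4 to C2. The forecaster thought that the vinyl and ethoxymethyl groups would stand side by side on the other path, at a small price. The forecaster expected that the path joining C9 to C6 would have the lower barrier, and it guessed a figure for the gap.

Now the heights. Here the level is ωB97M-V/def2-TZVP//B3LYP-D3(BJ)/def2-SVP in the gas phase, energies are told in electronic energy and a barrier is measured from the separated molecules, save where something else is named. The blind forecast that the substituted carbon at unsubstituted carbon path would have the lower barrier does not hold: the barrier in electronic energy above the separated molecules at ωB97M-V/def2-TZVP//B3LYP-D3(BJ)/def2-SVP in the gas phase on the substituted carbon at unsubstituted carbon path, 0.9 kcal/mol, is higher than that on the substituted carbon at substituted carbon path, -0.2 kcal/mol. As for the size of the gap, the blind forecast of 2.0 kcal/mol for the gap by which the substituted carbon at unsubstituted carbon path would lie below the other, both barriers taken in electronic energy above the separated molecules at ωB97M-V/def2-TZVP//B3LYP-D3(BJ)/def2-SVP in the gas phase, came out 3.1 kcal/mol too large. The substituted carbon at substituted carbon path is favoured over the substituted carbon at unsubstituted carbon path, of the paths computed, and the barrier in electronic energy above the separated molecules at ωB97M-V/def2-TZVP//B3LYP-D3(BJ)/def2-SVP in the gas phase of the substituted carbon at unsubstituted carbon path lies 1.1 kcal/mol above that of the substituted carbon at substituted carbon path.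

Next come the two transition states, each with its reacting atoms in a ring of five atoms. How far have the new bonds come there? The bond orders are of Wiberg's kind, in the IAO basis, at B3LYP-D3(BJ)/def2-SVP. The transition state is early in both paths. Take each path in turn. C9-C2 has made 14% of its change in bond order at the transition state of the substituted carbon at substituted carbon path, and C4-C6 has made 24% of its change in bond order. The other path has its own pair of shares. C9-C6 has made 18% of its change in bond order at the transition state of the substituted carbon at unsubstituted carbon path, and C4-C2 has made 22% of its change in bond order. Put in a single clause, C4-C2 and C9-C6 are about equally far along at the transition state of the substituted carbon at unsubstituted carbon path.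

Now set the two side by side. The mean share of their change in bond order that the two forming bonds have made at the transition state of the substituted carbon at substituted carbon path, 19%, and that at the transition state of the substituted carbon at unsubstituted carbon path, 20%, are about the same. Turning to synchronicity, the synchronicity at the transition state of the substituted carbon at unsubstituted carbon path, 0.92, is larger than that at the transition state of the substituted carbon at substituted carbon path, 0.75.

Then the ring products. The reaction energy in electronic energy between the separate, relaxed molecules of the two sides at ωB97M-V/def2-TZVP//B3LYP-D3(BJ)/def2-SVP in the gas phase on the substituted carbon at substituted carbon path, -83.4 kcal/mol, and that on the substituted carbon at unsubstituted carbon path, -83.0 kcal/mol, are about the same. A second pair of barriers stands beside the first pair in the calculation: the barrier in electronic energy above the separated molecules at B3LYP-D3(BJ)/def2-SVP in the gas phase on the substituted carbon at substituted carbon path, -2.8 kcal/mol, is lower than that on the substituted carbon at unsubstituted carbon path, -1.0 kcal/mol.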